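The bonds to be made in `[CH:9]#[N+:7][CH2-:4].COC(OC)[C:3]#[CH:2]>>COC(OC)[C:3]1=[CH:2][CH:9]=[N:7][CH2:4]1` are C9-C2 and C4-C3, and the drawing breaks no bond outright. The step drawn here, read from left to right, is a 1,3-dipolar cycloaddition of a nitrile ylide to an alkyne.

What is the ylide as drawn? In `[CH:9]#[N+:7][CH2-:4]` three heavy atoms form an open chain. C9 carries one hydrogen and is triply bonded to N7. N7 bears the formal positive charge and is singly bonded to C4, a methylene end with the formal negative charge.

What is the alkyne as drawn? In `COC(OC)[C:3]#[CH:2]` C2 carries one hydrogen and is triply bonded to C3. C3 carries the dimethoxymethyl group, whose central carbon holds two methoxy groups and one hydrogen.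

Which atoms meet? C9 of the ylide bonds to C2, the alkyne carbon with the hydrogen. C4 bonds to C3, the alkyne carbon with the dimethoxymethyl group.

What is new in the product? `COC(OC)[C:3]1=[CH:2][CH:9]=[N:7][CH2:4]1` contains a five-membered ring of C3, C2, C9, N7 and C4. C2-C3 is a double bond in it, and C9 is doubly bonded to N7. C2 now bears C9, C9 now bears C2, and C4 now bears C3 beside N7 and two hydrogens. C3 now bears C4 beside the dimethoxymethyl group. The formal charges of the ylide are gone.

In this class two molecules meet at the saddle point; level, geometries and harmonic frequencies: B3LYP-D3(BJ)/def2-SVP; ideal gases, 298.15 K, 1 atm each; barriers count from the separated molecules. To reach a free energy of activation the electronic barrier is corrected for zero-point energy, for thermal enthalpy and, through minus the temperature times its change, for entropy. The electronic barrier of this step, 3.5 kcal/mol, becomes 15.9 kcal/mol in free energy: the correction amounts to +12.4 kcal/mol. Taken alone the entropy term amounts to +11.7 kcal/mol; joining two freely moving molecules into one unit at the saddle point trades translation and rotation for vibration. Among 167 steps of this class the correction runs from +11.6 kcal/mol to +13.7 kcal/mol in four cases of five, with +12.6 kcal/mol as its median; the step told here lies inside that range. An estimate for a further step of the class: its electronic barrier and 12.6 kcal/mol on top, give or take 1.1 kcal/mol; at least four counted steps in five bear that out. Applied here the rule yields 16.1 kcal/mol, the calculation 15.9 kcal/mol; that leaves 0.2 kcal/mol, which is inside the margin.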